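Let us put both molecules on the board and read off what sits where. We have `N#C[C:1]#[N+:6][O-:9]` and `COC(=O)[C:4]1=[CH:2]CCC1=O`. In `N#C[C:1]#[N+:6][O-:9]`, C1 carries the cyano group and N6 stands between C1 and O9, with a formal plus on N6 and a formal minus on O9. In `COC(=O)[C:4]1=[CH:2]CCC1=O`, the ring has five atoms. C4 carries the ester group and is bonded to the ring ketone carbon, while C2 carries a single hydrogen and is bonded to a ring methylene. C2 and C4 are the two ends of the double bond.

Each molecule brings two reacting ends, and we can pair them in two ways. On the path we call methoxycarbonyl-bearing carbon at oxygen, C1-C2 forms and O9-C4 forms. We write it as `N#C[C:1]#[N+:6][O-:9].COC(=O)[C:4]1=[CH:2]CCC1=O>>COC(=O)[C@@:4]12C(=O)CC[C@@H:2]1[C:1](C#N)=[N:6][O:9]2`. On the path we call methoxycarbonyl-bearing carbon at carbon, C1-C4 forms and O9-C2 forms. On the board that is `N#C[C:1]#[N+:6][O-:9].COC(=O)[C:4]1=[CH:2]CCC1=O>>COC(=O)[C@:4]12C(=O)CC[C@H:2]1[O:9][N:6]=[C:1]2C#N`. In either case C2-C4 drops to a single bond and C1-N6 goes from a triple to a double bond. At both transition states the reacting atoms form a ring of five atoms, and in both a carbonyl group is s-cis to the reacting double bond beside it.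

What would one have said from the drawings alone? The forecaster reasoned that the filled alkene orbital would meet the empty dipole orbital. It reasoned that the large lobes would lie on C2 and on C1, and that matching them would join C1 to C2. It thought that O9 would then go to C4. The forecaster argued that the slender oxygen end would approach the substituted C4 more readily than the carbon end with its cyano group. The forecaster expected that the path forming C1-C2 and O9-C4 would have the lower barrier.

The level is ωB97M-V/def2-TZVP//B3LYP-D3(BJ)/def2-SVP in the gas phase and the energies are given in electronic energy, unless something else is named; a barrier is counted from the separated molecules. As to the two barriers, the blind forecast that the methoxycarbonyl-bearing carbon at oxygen path would have the lower barrier does not hold: the barrier in electronic energy above the separated molecules at ωB97M-V/def2-TZVP//B3LYP-D3(BJ)/def2-SVP in the gas phase on the methoxycarbonyl-bearing carbon at oxygen path, 12.9 kcal/mol, and that on the methoxycarbonyl-bearing carbon at carbon path, 11.9 kcal/mol, are about the same. The barrier in electronic energy above the separated molecules at ωB97M-V/def2-TZVP//B3LYP-D3(BJ)/def2-SVP in the gas phase of the methoxycarbonyl-bearing carbon at carbon path and that of the methoxycarbonyl-bearing carbon at oxygen path lie 0.9 kcal/mol apart, which counts as about the same. The methoxycarbonyl-bearing carbon at carbon path and the methoxycarbonyl-bearing carbon at oxygen path lie too close to name a winner.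

With the heights on the board, we turn to the structures themselves. Charges are IAO charges and bond orders are Wiberg bond orders in the IAO basis, at B3LYP-D3(BJ)/def2-SVP. How far has each new bond come at the saddle point? We take the path with O9 on C4 as our starting point. C1-C2 has covered 34% of the way to its product bond order at the transition state of the methoxycarbonyl-bearing carbon at oxygen path, and O9-C4 has covered 19% of the way to its product bond order. C1-C2 is further along than O9-C4 at the transition state of the methoxycarbonyl-bearing carbon at oxygen path. Now the path with O9 on C2. C1-C4 has covered 27% of the way to its product bond order at the transition state of the methoxycarbonyl-bearing carbon at carbon path, and O9-C2 has covered 29% of the way to its product bond order. At the transition state of the methoxycarbonyl-bearing carbon at carbon path, O9-C2 and C1-C4 are about equally far along. The transition state is early in both paths.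

Where does the charge sit at these two saddle points? We begin with the carbon that carries the cyano group: the charge on C1 at the transition state of the methoxycarbonyl-bearing carbon at oxygen path, 0.00 e, and that at the transition state of the methoxycarbonyl-bearing carbon at carbon path, 0.01 e, are about the same. Then comes the oxygen: the charge on O9 at the transition state of the methoxycarbonyl-bearing carbon at oxygen path, -0.23 e, is more positive than that at the transition state of the methoxycarbonyl-bearing carbon at carbon path, -0.26 e. That leaves the two ends of the old double bond. Reading across them, we have C2 with a charge of -0.09 e at the transition state of the methoxycarbonyl-bearing carbon at oxygen path and C4 with a charge of -0.08 e. We set beside these C4 with a charge of -0.13 e at the transition state of the methoxycarbonyl-bearing carbon at carbon path and C2 with a charge of -0.03 e.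

What about the two products? The reaction energy in electronic energy between the separate, relaxed molecules of the two sides at ωB97M-V/def2-TZVP//B3LYP-D3(BJ)/def2-SVP in the gas phase on the methoxycarbonyl-bearing carbon at carbon path, -47.5 kcal/mol, is lower than that on the methoxycarbonyl-bearing carbon at oxygen path, -44.8 kcal/mol. One question remains on the board: what do the same saddle points give at the level of the geometries? The barrier in electronic energy above the separated molecules at B3LYP-D3(BJ)/def2-SVP in the gas phase on the methoxycarbonyl-bearing carbon at oxygen path, 9.0 kcal/mol, and that on the methoxycarbonyl-bearing carbon at carbon path, 8.4 kcal/mol, are about the same.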